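Groups at the reacting atoms, as drawn in `[CH:7]#[N+:8][CH2-:5].CS[C:3](C)=[CH2:6]>>CS[C@@:3]1(C)[CH2:5][N:8]=[CH:7][CH2:6]1`: the ylide is a three-atom chain, with C7 bearing one hydrogen and triply bonded to N8, which carries a formal positive charge and is joined to C5, a methylene carbon with the formal negative charge. The alkene has a methyl group and a methylthio group on C3, and C6 is its unsubstituted methylene end. As drawn, from left to right, this step is a 1,3-dipolar cycloaddition of a nitrile ylide to an alkene. Two bonds form, C7-C6 and C5-C3, and these tie the ends of the ylide to the two alkene carbons. C6-C3 drops to a single bond. The product is a five-membered ring with a carbon-nitrogen double bond in place of the ylide's triple bond and no formal charges. C3 is now quaternary, bearing the methyl group, the methylthio group, C5 and C6. Geometries from B3LYP-D3(BJ)/def2-SVP; on them electronic energies in the gas phase, barriers from the separated molecules. From M06-2X/def2-TZVP to ωB97M-V/def2-TZVP this step's barrier goes from 8.5 kcal/mol to 8.2 kcal/mol: by -0.3 kcal/mol. For that change the class's median is -0.2 kcal/mol over 105 steps computed alike; eight of ten lie between -0.5 kcal/mol and +0.1 kcal/mol; this step lies inside that span. The class's median move is small, -0.2 kcal/mol, so it is the allowance that counts; what carries over to a next step computed alike is the barrier at M06-2X/def2-TZVP plus the class's median, with an allowance of 0.3 kcal/mol, as an estimate of the barrier at ωB97M-V/def2-TZVP: in the class itself that held for eight of ten or more of the steps. If nothing is added, this step's barrier at M06-2X/def2-TZVP is 0.3 kcal/mol off the one at ωB97M-V/def2-TZVP; the sum with the median, 8.3 kcal/mol, is 0.1 kcal/mol off, within the allowance. This step is one of the 105 steps counted.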